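Two bonds have to be made in `C[N-:7][N+:3]#[C:2]C(F)(F)F.CC(=O)OC[C:8]#[C:9]C>>CC(=O)OC[c:8]1[n:7](C)[n:3][c:2](C(F)(F)F)[c:9]1C`, C2-C9 and N7-C8, and no bond has to be broken outright. The step drawn here, read from left to right, is a 1,3-dipolar cycloaddition of a nitrile imine to an alkyne. Start with the nitrile imine `C[N-:7][N+:3]#[C:2]C(F)(F)F`, a chain of three reacting atoms with N3 in the middle. N7 is one end: it carries the formal negative charge and a methyl group. N3 carries the formal positive charge. C2 is the other end: it is triple-bonded to N3 and bears the trifluoromethyl group. The alkyne `CC(=O)OC[C:8]#[C:9]C` is an internal one, with the triple bond between C8 and C9. C9 bears a methyl group. C8 bears a methylene carbon, and the oxygen on that carbon carries an acetyl group, which makes this arm an acetate ester. Each alkyne carbon takes one end of the chain: N7 bonds to C8, the carbon with the ester arm, and C2 bonds to C9, the carbon with the methyl group. Neither C2-N3 nor C8-C9 stays a triple bond as drawn: each ends up as a bond of the new ring. What is new in the product `CC(=O)OC[c:8]1[n:7](C)[n:3][c:2](C(F)(F)F)[c:9]1C` is that ring of five atoms, N7, N3, C2, C9 and C8, with no formal charge left on N3 or N7. Counted from the separated molecules: electronic energies, gas phase, geometries from B3LYP-D3(BJ)/def2-SVP throughout. This step's barrier is 2.0 kcal/mol at B3LYP-D3(BJ)/def2-SVP and 7.1 kcal/mol at B3LYP-D3(BJ)/def2-TZVP: it moves by +5.1 kcal/mol. Its class, 112 steps computed alike, has a median of +2.5 kcal/mol for that change, with eight of ten from +2.0 kcal/mol to +3.6 kcal/mol: this step lies over the upper end of that span. What carries over to a next step computed alike is the barrier at B3LYP-D3(BJ)/def2-SVP plus the class's median, with an allowance of 1.1 kcal/mol, as an estimate of the barrier at B3LYP-D3(BJ)/def2-TZVP: it held in eight of ten or more of these steps. Two distances for this step: 5.1 kcal/mol between its barriers at B3LYP-D3(BJ)/def2-SVP and at B3LYP-D3(BJ)/def2-TZVP as they stand, 2.6 kcal/mol once the median is added (4.5 kcal/mol): the latter is outside the allowance. This step does not belong to the 112 steps counted.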